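Which bonds have to be made and broken? The drawn structures settle that: `CC[c:6]1o[cH:7][cH:9][cH:8]1.Fc1cccc([CH:3]=[O:1])c1>>CC[C@:6]12O[C@H:7]([CH:9]=[CH:8]1)[C@@H:3](c1cccc(F)c1)[O:1]2`. Two bonds form, C7-C3 and C6-O1, and no bond breaks outright.

Where do these atoms sit at the start? In `CC[c:6]1[cH:8][cH:9][cH:7]o1` the two carbons joined to the ring oxygen are C6, which carries the ethyl group, and C7, which carries a hydrogen. In `[O:1]=[CH:3]c1cccc(F)c1` the aldehyde group offers C3 and O1, and C3 also carries the fluorinated benzene ring.

What else changes in the drawing? C9-C8 rises to a double bond, while C7-C9, C8-C6 and C3-O1 each drop to a single bond. In the product, three bridges join C6 and C7: the ring oxygen, the pair C8 and C9, and the pair O1 and C3.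

The step drawn here, read from left to right, is a hetero-Diels-Alder reaction of a diene with a heterodienophile.

Where was the geometry found? The saddle point and the minima on both sides were optimised at B3LYP-D3(BJ)/def2-SVP, and every other level here is a single point on those geometries. At the saddle point the reacting atoms form a ring of six atoms, and the shape is exo.

Three questions stay open. What does each other level do to the barrier? How high is the barrier at each level? And what is the reaction energy at each of them?

One convention comes first: unless the sentence names something else, read every energy as electronic energy at B3LYP-D3(BJ)/def2-SVP in the gas phase and every barrier as measured from the separated molecules.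

Take the shifts one level at a time, each set against the level of the geometry. The first single point opens the series: from B3LYP-D3(BJ)/def2-SVP to M06-2X/6-311+G(d,p)//B3LYP-D3(BJ)/def2-SVP the barrier, counted from the separated molecules, moves by 0.0 kcal/mol: the two values count as about the same; both barriers are in electronic energy in the gas phase. At the second single point, from B3LYP-D3(BJ)/def2-SVP to PBE0-D3(BJ)/def2-SVP//B3LYP-D3(BJ)/def2-SVP the barrier, counted from the separated molecules, falls by 4.3 kcal/mol; both barriers are in electronic energy in the gas phase. At the third, from B3LYP-D3(BJ)/def2-SVP to ωB97X-D/def2-SVP//B3LYP-D3(BJ)/def2-SVP the barrier, counted from the separated molecules, moves by 0.3 kcal/mol: the two values count as about the same; both barriers are in electronic energy in the gas phase.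

How high is the barrier itself? The geometry's own level has a barrier that comes to 21.9 kcal/mol above the separated molecules, in electronic energy at B3LYP-D3(BJ)/def2-SVP in the gas phase. The first single point has a barrier that comes to 21.9 kcal/mol above the separated molecules, in electronic energy at M06-2X/6-311+G(d,p)//B3LYP-D3(BJ)/def2-SVP in the gas phase. The second gives a barrier that comes to 17.6 kcal/mol above the separated molecules, in electronic energy at PBE0-D3(BJ)/def2-SVP//B3LYP-D3(BJ)/def2-SVP in the gas phase. The third gives a barrier that comes to 22.2 kcal/mol above the separated molecules, in electronic energy at ωB97X-D/def2-SVP//B3LYP-D3(BJ)/def2-SVP in the gas phase.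

Now the two ends of the step, in the same order of levels. The geometry's own level has a reaction energy that comes to 7.0 kcal/mol between the separate, relaxed molecules of the two sides, in electronic energy at B3LYP-D3(BJ)/def2-SVP in the gas phase. Next comes a reaction energy that comes to 1.9 kcal/mol between the separate, relaxed molecules of the two sides, in electronic energy at M06-2X/6-311+G(d,p)//B3LYP-D3(BJ)/def2-SVP in the gas phase. Then comes a reaction energy that comes to -0.9 kcal/mol between the separate, relaxed molecules of the two sides, in electronic energy at PBE0-D3(BJ)/def2-SVP//B3LYP-D3(BJ)/def2-SVP in the gas phase. The series closes with a reaction energy that comes to 2.0 kcal/mol between the separate, relaxed molecules of the two sides, in electronic energy at ωB97X-D/def2-SVP//B3LYP-D3(BJ)/def2-SVP in the gas phase.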